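A forecaster was given the two drawn structures, the list of bonds that change, the level of theory and the medium, and none of the numbers that the calculation produced. The reactant `C=[CH:4][C:1]1=[N:2][C:9]1(C)C` is a three-membered ring made of C1, N2 and C9. C1 is drawn with a double bond to N2 and carries the vinyl group through C4; C9 carries two methyl groups. In the product `C=[CH:4][C:9](C)(C)[N+:2]#[C-:1]` there is no ring: C9 is bonded to N2, to C4 and to the two methyl groups, and C1 is bonded to N2 alone, drawn with a negative formal charge beside a positive one on N2. Between the two pictures C9-C4 forms, C9-C1 breaks and C1-C4 breaks. The three carbon atoms of these bonds make up a three-membered ring at the transition state.

The forecaster reasoned that the two methyl groups would stabilise positive character growing on C9 as the ring carbon-carbon bond stretches. It reasoned that the vinyl group should migrate readily, since its pi system could bridge the two carbons. It thought that opening the small ring would supply driving force, and that stretching a ring bond of this kind should be cheap. Against this, the forecaster argued that giving up two bonds at one carbon for one new bond would demand reorganisation, so it expected a barrier above those of simple pericyclic shifts. For the geometry it expected the ring bond to be stretched a good deal, and it pictured the migrating carbon roughly equidistant from its two partners. The forecaster concluded that the transition state would be central.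

The geometry can be set beside this. At the saddle point the calculation gives 1.92 Å for C9-C4 and 1.78 Å for C9-C1 and 1.59 Å for C1-C4 at the transition state. The migrating carbon C4 is thus nearer to C1 than to C9, whereas the forecaster had pictured it roughly equidistant. Distances alone do not tell how much bonding each contact carries. A note on definitions belongs here: bond orders are Wiberg bond orders in the IAO basis and charges are IAO charges, at B3LYP-D3(BJ)/def2-SVP on the data set's geometries. By that measure the calculation gives C9-C4 with a bond order of 0.41 at the transition state and C9-C1 with a bond order of 0.47, next to C1-C4 with a bond order of 0.81. The bond from C1 to nitrogen appears as C1-N2 with a bond order of 1.93. Expressed as shares of each bond's change: C9-C4 stands at 41% of its change in bond order, C9-C1 stands at 52% of its change in bond order, and C1-C4 stands at 26% of its change in bond order. On the three as a group, the three forming and breaking bonds have made 40% of their change in bond order on average, and the calculation assigns a synchronicity of 0.83 at the transition state. On the question of polarisation across the three carbons, the calculation gives a charge of 0.26 e on C9 at the transition state, a charge of -0.14 e on C4 and a charge of 0.02 e on C1.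

The energies need their convention stated: unless something else is named, an energy here is an electronic energy at B3LYP-D3/TZVP in the gas phase, and a barrier is counted from the reactant as the data set optimised it on its own. The RGD1 data set reports no path followed from this saddle point at a DFT level; it assigned the saddle point to this reaction with a trained classifier; the energies, at B3LYP-D3/TZVP, are the set's own, and the bond orders and charges are ours, at B3LYP-D3(BJ)/def2-SVP on the set's geometries. What is and is not established about the saddle point's assignment is contained in that statement. For the forward direction the calculation gives a barrier of 54.0 kcal/mol in electronic energy at B3LYP-D3/TZVP in the gas phase (above the reactant as the data set optimised it on its own). The balance between the two sides comes out as a -13.8 kcal/mol reaction energy in electronic energy at B3LYP-D3/TZVP in the gas phase (between the molecules of the two sides, each as the data set optimised it on its own). For the back reaction the calculation gives a reverse barrier of 67.8 kcal/mol in electronic energy at B3LYP-D3/TZVP in the gas phase (above the product as the data set optimised it on its own).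

The verdicts can now be taken item by item. On the barrier: the blind forecast of 38.0 kcal/mol for the barrier in electronic energy at B3LYP-D3/TZVP in the gas phase (above the reactant as the data set optimised it on its own) lies 16.0 kcal/mol under the calculated value. On the new bond to the migrating carbon: the blind forecast of 2.15 Å for C9-C4 at the transition state is 0.23 Å longer than the calculated value. On the ring bond: the forecast of 2.05 Å for C9-C1 is 0.27 Å longer than the calculated value. On the position of the saddle point between the two sides: the blind forecast that the transition state would be central does not hold: the transition state is early.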